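Start with what you can read off the drawing. In `c1ccc([N-:9][N+:4]#[CH:7])cc1` a phenyl ring sits on N9, which carries the formal negative charge, N4 in the middle carries the formal positive charge, and the other end, C7, bears one hydrogen. In `FC(F)(F)C[C:5]#[CH:1]` the triple bond joins C1, which bears a hydrogen, to C5, which bears a methylene end capped by the trifluoromethyl group.

What can these two molecules do to each other? Each end of the one can bond to an end of the other, and there are two ways to match them. On the substituted carbon at carbon path, C7-C5 and N9-C1 form, as drawn in `c1ccc([N-:9][N+:4]#[CH:7])cc1.FC(F)(F)C[C:5]#[CH:1]>>FC(F)(F)C[c:5]1[cH:7][n:4][n:9](-c2ccccc2)[cH:1]1`. On the substituted carbon at nitrogen path, C7-C1 and N9-C5 form, as drawn in `c1ccc([N-:9][N+:4]#[CH:7])cc1.FC(F)(F)C[C:5]#[CH:1]>>FC(F)(F)C[c:5]1[n:9](-c2ccccc2)[n:4][cH:7][cH:1]1`. Either way two bonds form and a five-membered ring closes, and the two products differ in where the side chain stands relative to the nitrogen with the phenyl ring.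

Which match should you bet on? The forecaster reasoned that C7 would be the softer end with the larger lobe. It reasoned that C1 would carry the larger orbital coefficient of the alkyne. The forecaster reasoned that the best orbital match would therefore pair C7 with C1 and N9 with C5. It expected a penalty in that pairing from bringing the side chain on C5 up to N9 and its phenyl ring. The forecaster judged that this penalty would give way to the orbital match. The forecaster expected that the substituted carbon at nitrogen path would have the lower barrier, and it guessed how wide the gap between the two barriers would be.

Before any number, the ground rules: what follows is electronic energy at ωB97M-V/def2-TZVP on geometries from B3LYP-D3(BJ)/def2-SVP in the gas phase, with each barrier counted from the separated molecules, wherever nothing else is named. Now the ordering of the barriers: the blind forecast that the substituted carbon at nitrogen path would have the lower barrier holds: the barrier in electronic energy above the separated molecules at ωB97M-V/def2-TZVP//B3LYP-D3(BJ)/def2-SVP in the gas phase on the substituted carbon at carbon path, 8.8 kcal/mol, is higher than that on the substituted carbon at nitrogen path, 6.6 kcal/mol. The blind forecast of 2.5 kcal/mol for the gap by which the substituted carbon at nitrogen path would lie below the other, both barriers taken in electronic energy above the separated molecules at ωB97M-V/def2-TZVP//B3LYP-D3(BJ)/def2-SVP in the gas phase, came out 0.3 kcal/mol too large, which counts as a hit.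

Now follow each path up to its transition state. In both, the calculation has the reacting atoms in a ring of five atoms. How far have the new bonds come there? Bond orders are Wiberg bond orders in the IAO basis and charges are IAO charges, at B3LYP-D3(BJ)/def2-SVP. For C7-C5 and N9-C1, on average the two forming bonds stand at 16% of their change in bond order at the transition state of the substituted carbon at carbon path. For C7-C1 and N9-C5, on average the two forming bonds stand at 15% of their change in bond order at the transition state of the substituted carbon at nitrogen path. And what is the position on the path? The transition state is early in both paths.

Now for the verdict on the fork. The substituted carbon at nitrogen path is favoured over the substituted carbon at carbon path, of the paths computed, and the barrier in electronic energy above the separated molecules at ωB97M-V/def2-TZVP//B3LYP-D3(BJ)/def2-SVP in the gas phase of the substituted carbon at nitrogen path lies 2.2 kcal/mol below that of the substituted carbon at carbon path.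

What sets the two transition states apart? Take the balance of the two forming bonds: C7-C5 and N9-C1 are about equally far along at the transition state of the substituted carbon at carbon path. Across the two paths, the synchronicity at the transition state of the substituted carbon at nitrogen path, 0.79, is smaller than that at the transition state of the substituted carbon at carbon path, 0.90. Next, look at the atom that bears the phenyl ring: the charge on N9 at the transition state of the substituted carbon at nitrogen path, -0.21 e, is more negative than that at the transition state of the substituted carbon at carbon path, -0.18 e. And the products? Set them against the starting molecules: the reaction energy in electronic energy between the separate, relaxed molecules of the two sides at ωB97M-V/def2-TZVP//B3LYP-D3(BJ)/def2-SVP in the gas phase on the substituted carbon at carbon path, -111.4 kcal/mol, and that on the substituted carbon at nitrogen path, -110.9 kcal/mol, are about the same.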